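`CC[C:5]#[N+:2][CH2-:6].CCC(=O)[C:8](C)=[CH2:3]`

The bonds to be made are two carbon-carbon bonds, from C5 and C6 of `CC[C:5]#[N+:2][CH2-:6]` to C8 and C3 of `CCC(=O)[C:8](C)=[CH2:3]`. The double bond C8-C3 drops to a single bond, and the carbon-nitrogen triple bond of the drawing becomes a carbon-nitrogen double bond. In the three-atom unit, C5 carries an ethyl group, N2 a formal positive charge, and C6 two hydrogens and a formal negative charge. Of the two alkene carbons, C8 carries a methyl group and a carbonyl group with its ethyl chain, while C3 is a bare methylene end. Each molecule thus offers two reacting carbons, so two pairings exist. On the substituted carbon at substituted carbon path, C5-C8 and C6-C3 form, as drawn in `CC[C:5]#[N+:2][CH2-:6].CCC(=O)[C:8](C)=[CH2:3]>>CCC(=O)[C@@:8]1(C)[C:5](CC)=[N:2][CH2:6][CH2:3]1`, and the ring closes to `CCC(=O)[C@:8]1(C)[CH2:3][CH2:6][N:2]=[C:5]1CC`. On the substituted carbon at unsubstituted carbon path, C5-C3 and C6-C8 form, as drawn in `CC[C:5]#[N+:2][CH2-:6].CCC(=O)[C:8](C)=[CH2:3]>>CCC(=O)[C@@:8]1(C)[CH2:6][N:2]=[C:5](CC)[CH2:3]1`, and the ring closes to `CCC(=O)[C@@:8]1(C)[CH2:6][N:2]=[C:5](CC)[CH2:3]1`. Each product holds a five-membered ring with one nitrogen atom. In the one ring, the carbon bearing the methyl group has the carbon of the carbon-nitrogen double bond and a methylene group as neighbours; in the other, it has two methylene groups. How far have the new bonds come at each transition state, how high does each barrier stand, and what distinguishes the two transition states? Bond orders are Wiberg bond orders in the IAO basis and charges are IAO charges, at B3LYP-D3(BJ)/def2-SVP. In the calculation, C5-C8 stands at 14% of its change in bond order at the transition state of the substituted carbon at substituted carbon path, and C6-C3 stands at 25% of its change in bond order. For the rival pairing, C5-C3 stands at 25% of its change in bond order at the transition state of the substituted carbon at unsubstituted carbon path, and C6-C8 stands at 14% of its change in bond order. Along the two reaction coordinates, the transition state is early in both paths. Both transition states have the s-trans shape, the oxygen of the non-reacting carbonyl group on C8 lying on the side of its bond to C8 away from the double bond between C3 and C8. Both paths begin from the same two molecules, and their energies can stand side by side. Unless something else is named, an energy here is an electronic energy at ωB97M-V/def2-TZVP on geometries from B3LYP-D3(BJ)/def2-SVP in the gas phase and a barrier is counted from the separated molecules. Comparing the two saddle points, from the substituted carbon at substituted carbon path to the substituted carbon at unsubstituted carbon path the barrier in electronic energy above the separated molecules at ωB97M-V/def2-TZVP//B3LYP-D3(BJ)/def2-SVP in the gas phase goes up by 1.1 kcal/mol, from -0.3 kcal/mol to 0.8 kcal/mol. The substituted carbon at substituted carbon path is favoured over the substituted carbon at unsubstituted carbon path, of the paths computed. What distinguishes the two saddle points in their charges? The ends of the three-atom unit come next: the charge on C5 at the transition state of the substituted carbon at substituted carbon path, 0.10 e, is more positive than that at the transition state of the substituted carbon at unsubstituted carbon path, 0.06 e, and the charge on C6 at the transition state of the substituted carbon at substituted carbon path, -0.27 e, is more negative than that at the transition state of the substituted carbon at unsubstituted carbon path, -0.24 e. The carbons of the former double bond carry charges as well, with C8 with a charge of -0.04 e at the transition state of the substituted carbon at substituted carbon path and C3 with a charge of -0.30 e. The optimised structure of the rival saddle point has C8 with a charge of -0.06 e at the transition state of the substituted carbon at unsubstituted carbon path and C3 with a charge of -0.27 e. And the two rings as products? The reaction energy in electronic energy between the separate, relaxed molecules of the two sides at ωB97M-V/def2-TZVP//B3LYP-D3(BJ)/def2-SVP in the gas phase on the substituted carbon at substituted carbon path, -76.0 kcal/mol, and that on the substituted carbon at unsubstituted carbon path, -75.8 kcal/mol, are about the same. The method used for the geometries supplies a second pair of barriers for the same two saddle points: the barrier in electronic energy above the separated molecules at B3LYP-D3(BJ)/def2-SVP in the gas phase on the substituted carbon at substituted carbon path, -4.1 kcal/mol, is lower than that on the substituted carbon at unsubstituted carbon path, -2.9 kcal/mol.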